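Bonds to make and break, reading `O=[C:5]=[CH:1]Cl.CC(C(C)C)=[C:3]=[O:2]>>C/C(C(C)C)=[C:3]1\[C@H:1](Cl)[C:5](=O)[O:2]1`: C1-C3 and C5-O2 are the two new bonds on the right. Gone are two double bonds: C1-C5 drops to a single bond, and C3-O2 drops to a single bond. As drawn, from left to right, this step is a [2+2] cycloaddition of two ketenes to a 4-alkylidene beta-lactone (the diketene type).

Left side, two ketenes. The first, `O=[C:5]=[CH:1]Cl`, is chloroketene: C5 is its central carbon, with its own oxygen, and C1 is the end carbon, carrying one chlorine and one hydrogen. The second, `CC(C(C)C)=[C:3]=[O:2]`, has C3 as its central carbon, double-bonded to O2, and its end carbon carries a methyl group and an isopropyl group. Right side, one molecule, `C/C(C(C)C)=[C:3]1\[C@H:1](Cl)[C:5](=O)[O:2]1`, built on a four-membered lactone ring. Going round that ring, the atoms are C1, C3, O2 and C5. C5 is now the lactone carbonyl carbon, bonded to the ring oxygen O2. C3 is bonded to O2 and C1, and it has an exocyclic double bond to the carbon with the methyl and isopropyl groups. C1 stands between C3 and C5 with its chlorine and hydrogen, and it is drawn as a stereocentre of one defined configuration.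

One set of geometries, optimised at B3LYP-D3(BJ)/def2-SVP, serves both levels; all energies are electronic energies in the gas phase; a reaction energy is the difference between the separate, relaxed molecules of the two sides. From M06-2X/def2-TZVP to ωB97M-V/def2-TZVP this step's reaction energy goes from -34.7 kcal/mol to -36.7 kcal/mol; that is a shift of -2.0 kcal/mol. In this class, with 134 steps counted, the shift has its median at -1.9 kcal/mol; -2.5 kcal/mol to -1.3 kcal/mol holds eight of ten; this step, one of those counted, lies inside that span. For a further step in this class, the estimate of the reaction energy at ωB97M-V/def2-TZVP is the value at M06-2X/def2-TZVP less 1.9 kcal/mol, usually to within 0.6 kcal/mol, as far as that span reaches from the median; that margin is on the change of level alone. For this step the rule yields -34.7 kcal/mol less 1.9 kcal/mol, that is -36.6 kcal/mol, against -36.7 kcal/mol at ωB97M-V/def2-TZVP; the difference, 0.1 kcal/mol, is inside the margin.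

How often such an estimate holds was counted on some computed cases of the class; for further cases it may hold less often.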